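I start at the reactant end of the path, where every bond still stands as drawn: `CC[N+:3](=[CH2:1])[O-:2].C[C:7](C(F)(F)F)=[CH2:5]>>CC[N:3]1[CH2:1][CH2:5][C@@:7](C)(C(F)(F)F)[O:2]1`. The step drawn here, read from left to right, is a 1,3-dipolar cycloaddition of a nitrone to an alkene.

I read the left side atom by atom. The nitrone has C1, a methylene end, joined by a double bond to N3. N3 carries the ethyl group and a formal positive charge. O2 is bonded to N3 and carries a formal negative charge. That makes a chain of three atoms, with C1 and O2 at its two ends. The other partner is an alkene. Its methylene end is C5, joined by a double bond to C7. C7 bears a methyl group and a trifluoromethyl group, and no hydrogen.

Now the right side. Two bonds form: C1-C5 and O2-C7. The product is a ring of five atoms, and I walk round it: N3, C1, C5, C7, O2, and back to N3. C1-N3 drops to a single bond. C5-C7 drops to a single bond. The ethyl group stays on N3, and the formal charges are gone. C7 is a stereocentre as drawn, with O2, C5, the methyl group and the trifluoromethyl group around it. At the transition state the reacting atoms form a ring of five atoms, and its shape is exo, with methyl as the reference group.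

Energies and bond orders come next. Energies are given in electronic energy at B3LYP-D3(BJ)/def2-SVP in the gas phase, unless something else is named, and a barrier is counted from the complex of the two partners. Bond orders are Wiberg bond orders in the IAO basis and charges are IAO charges.

I look at C1-C5 and O2-C7: 4% into the stretch of the path in which the bonds change, the electronic energy at B3LYP-D3(BJ)/def2-SVP in the gas phase stands at 3.7 kcal/mol above the complex of the two partners; C1-C5 is 2.71 Å long (bond order 0.08), O2-C7 is 2.51 Å long (0.07).

Where does the transition state lie? The transition state lies at 45% of the stretch of the path in which the bonds change.

How high is the barrier? The calculation gives a barrier of 10.2 kcal/mol in electronic energy above the complex of the two partners at B3LYP-D3(BJ)/def2-SVP in the gas phase. Beside it stands the second computed value, a barrier of 13.9 kcal/mol in electronic energy above the complex of the two partners at ωB97M-V/def2-TZVP//B3LYP-D3(BJ)/def2-SVP in the gas phase.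

How far have the forming bonds come at the transition state? The two forming bonds have made 35% of their change in bond order at the transition state, on average: by that measure (under 40% early, over 60% late) it is early; where it lies on the way, in per cent of the stretch, is another measure. The path runs in one stage.

I check C1-C5 and O2-C7 once more: 98% into the stretch of the path in which the bonds change, the electronic energy at B3LYP-D3(BJ)/def2-SVP in the gas phase stands at 19.3 kcal/mol below the complex of the two partners; C1-C5 is 1.57 Å long (bond order 0.96), O2-C7 is 1.59 Å long (0.84).

At 98% of that stretch the path is not yet at its end: the energy there lies 7.9 kcal/mol above the minimum at the product end of the path. The step comes out with a reaction energy of -27.2 kcal/mol in electronic energy between the minima at the two ends of the path at B3LYP-D3(BJ)/def2-SVP in the gas phase.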